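`C[C:4](=O)[CH:1](N)/[N:8]=[CH:6]\C`

As drawn, C1 carries an amino group and an acetyl group, whose carbonyl carbon is C4. C1 is singly bonded to N8, and N8 is doubly bonded to C6, which bears a methyl group and a hydrogen. C4 keeps its own methyl group and its carbonyl oxygen on both sides of the reaction. The step is `C[C:4](=O)[CH:1](N)/[N:8]=[CH:6]\C>>C[C:4](=O)[CH:6](C)/[N:8]=[CH:1]\N`. The acetyl group thus moves from C1 to C6 across N8. C4-C6 forms and C1-C4 breaks, while C1-N8 rises to a double bond and C6-N8 drops to a single bond. At the transition state, the reacting atoms form a ring of four atoms.

From the structures one would expect a hard passage, because the four-membered cyclic arrangement should keep C4 from bonding well to C1 and C6 at once. The forecaster reasoned that the amino group on C1 would push electron density into C1-N8 as the acetyl group departed. It expected a barrier typical of a four-centre acyl migration, somewhat lowered by that amino group. The forecaster expected C1-C4 to lengthen first, with C4-C6 forming only once the old bond was substantially gone. The forecaster reasoned that the reaction should release energy because the product would gain a conjugated amidine unit. The transition state should therefore be central. The path should run in one stage, with a single maximum and no intermediate.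

Unless something else is named, an energy here is an electronic energy at B3LYP-D3(BJ)/def2-SVP in the gas phase, and a barrier is counted from the minimum at the reactant end of the path. The bond orders are of Wiberg's kind, in the IAO basis and the charges are IAO charges. The two bonds to watch along the path are C4-C6 and C1-C4. 26% into the stretch of the path in which the bonds change, the electronic energy at B3LYP-D3(BJ)/def2-SVP in the gas phase stands at 39.8 kcal/mol above the minimum at the reactant end of the path; C4-C6 is 2.41 Å long (bond order 0.13), C1-C4 is 1.88 Å long (0.64).

How many stages does the path have? The blind forecast that the path would run in one stage holds: the path has a single stage.

Where does the transition state lie? The transition state lies at 53% of the stretch of the path in which the bonds change. The blind forecast that the transition state would be central holds: judged by how far the bond changes have come, the transition state is central. The saddle point carries a barrier of 59.3 kcal/mol in electronic energy above the minimum at the reactant end of the path at B3LYP-D3(BJ)/def2-SVP in the gas phase. Beside it stands a barrier of 65.8 kcal/mol in electronic energy above the minimum at the reactant end of the path at ωB97M-V/def2-TZVP//B3LYP-D3(BJ)/def2-SVP in the gas phase. The blind forecast of 38.0 kcal/mol for the barrier in electronic energy above the minimum at the reactant end of the path at B3LYP-D3(BJ)/def2-SVP in the gas phase was 21.3 kcal/mol too low.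

Do C1-C4 and C4-C6 change together or one after the other? The blind forecast that C1-C4 would change before C4-C6 along the path holds: along the path C4-C6 lags behind C1-C4. C1-C4 reaches half of its change at 41% of the stretch of the path in which the bonds change, and C4-C6 reaches half of its change at 62% of that stretch.

Then C4-C6 and C1-C4 come into view once again. 75% into the stretch of the path in which the bonds change, the electronic energy at B3LYP-D3(BJ)/def2-SVP in the gas phase stands at 41.4 kcal/mol above the minimum at the reactant end of the path; C4-C6 is 1.91 Å long (bond order 0.66), C1-C4 is 2.32 Å long (0.12). The point at 75% of that stretch is not the path's end: its energy stands 55.2 kcal/mol above the minimum at the product end of the path. The calculation gives a reaction energy in electronic energy between the minima at the two ends of the path at B3LYP-D3(BJ)/def2-SVP in the gas phase that comes to -13.8 kcal/mol.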